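`C[C:2]1([C-:7]=[NH2+:1])C(=O)C=[CH:3]1`

Bonds to sort out: C7-C3 to make and C2-C3 to break, in `C[C:2]1([C-:7]=[NH2+:1])C(=O)C=[CH:3]1>>C[C:2]1=[C:7]([NH2:1])[CH:3]=CC1=O`. A class here gathers steps in which the same bonds change; in this step a carbon-carbon bond forms, a carbon-carbon bond breaks, a carbon-carbon single bond becomes a double bond and a carbon-nitrogen double bond becomes a single bond; its fellow members are steps that start from one molecule, from a public data set, recomputed here. Membership goes by the changing bonds and by which of them share an atom, not by what else the molecule bears; the largest member has 10 non-hydrogen atoms.

The reactant, `C[C:2]1([C-:7]=[NH2+:1])[CH:3]=CC1=O`, is a ketone in a four-membered ring. Going round that ring: C2, the carbonyl carbon, an alkene carbon with one hydrogen, then C3, the other alkene carbon, also with one hydrogen, which closes back onto C2. C2 is quaternary: besides its two ring neighbours it bears a methyl group and C7, which stands outside the ring. C7 has no hydrogen; it carries the formal negative charge and a double bond to N1. N1 carries the formal positive charge and two hydrogens. C7 and C3 both hang on C2, so the two atoms that have to bond are separated by that one carbon. C2-C3 breaks, C7-C3 forms, C7-N1 drops to a single bond and C7-C2 rises to a double bond. The transition state has three of the four labelled atoms in a ring, the fourth outside it. The product, `C[C:2]1=[C:7]([NH2:1])[CH:3]=CC1=O`, is a ketone in a five-membered ring that has C7 as a ring atom. C7 now bears a neutral amino group, and the formal charges are gone.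

Electronic energies in the gas phase, barriers from the minimum at the reactant end of the path; both levels on geometries from B3LYP-D3(BJ)/def2-SVP. From B3LYP/def2-SVP to B3LYP-D3(BJ)/def2-SVP this step's barrier goes from 20.7 kcal/mol to 21.4 kcal/mol: by +0.7 kcal/mol. Of its class 137 steps are computed alike: for them that move has a median of +0.2 kcal/mol, and eight of ten lie between -0.4 kcal/mol and +0.6 kcal/mol: this step lies over the upper end of that span. The class's median move is small, +0.2 kcal/mol, so it is the allowance that counts; the barrier at B3LYP-D3(BJ)/def2-SVP of a next step computed alike is estimated by its barrier at B3LYP/def2-SVP with the class's median added, give or take 0.6 kcal/mol: in the class itself that held for eight of ten or more of the steps. This step's own barriers, 20.7 kcal/mol at B3LYP/def2-SVP and 21.4 kcal/mol at B3LYP-D3(BJ)/def2-SVP, differ by 0.7 kcal/mol; once the median is added the distance is 0.5 kcal/mol (the sum: 20.9 kcal/mol): within the allowance; the allowance is the longer of the span's two sides from the median, so a step beyond the end nearer the median can still lie within the allowance. This step is one of the 137 steps counted.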